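On seeing `C[C:1](=[O:3])C(N)C[CH:5](O)O` and `C[C:1]1([OH:3])C(N)C[C:5]1(O)O` side by side, the forecaster thought of a ring closure done in one move. The drawn structures say what has to happen. C5 carries two hydroxyl groups and the hydrogen H5. C1 is the ketone carbon, with a methyl group on it and the amine-bearing carbon next to it. C5-C1 forms, C5-H5 breaks, and O3-H5 forms. C1-O3 drops to a single bond. The product holds a carbocycle of four members, with a new hydroxyl group on C1. The labelled reaction is `C[C:1](C(N)C[CH:5](O)O)=[O:3]>>C[C:1]1([OH:3])C(N)C[C:5]1(O)O`.

The forecaster reasoned that a hydrogen on a saturated carbon would be hard to move with nothing at hand to help it along. It reasoned that the two hydroxyl groups on C5 should lend that hydrogen some hydride character, but that this would be small comfort without acid, base or a polar medium. The short tether of two saturated carbons was thought to leave no comfortable line of approach to the ketone carbon. The forecaster assumed that the amino group would only look on and that the methyl group on C1 would get slightly in the way. From all this it expected a very demanding climb. The forecaster also judged that the product should lie above the starting material in energy, since a small ring would be bought at the price of the carbonyl bond. It concluded that the transition state should therefore look like the product. In the forecaster's view the bond from C5 to H5 would be stretched a good way there, and the contact from O3 to H5 would already be short.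

Now to the optimised saddle point. The four reacting atoms C1, O3, H5 and C5 make up a ring of four atoms there, and the path has a single stage. The vibration that carries the molecule over the top has a single imaginary frequency of 2012i cm-1. In that motion C5-H5 makes up 57% of the stretching of the three forming and breaking bonds in the imaginary mode, and O3-H5 makes up 43% of the stretching of the three forming and breaking bonds in the imaginary mode. For the carbon-carbon contact, C5-C1 makes up 0% of the stretching of the three forming and breaking bonds in the imaginary mode.

The hydrogen's old bond comes next. The calculation has C5-H5 measuring 1.11 Å at the reactant end of the path, and then C5-H5 measuring 1.56 Å at the transition state. On this distance, the forecast of 1.40 Å for C5-H5 was 0.16 Å too short.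

The hydrogen's new partner is O3. The saddle point shows O3-H5 measuring 1.29 Å, to be set beside O3-H5 measuring 0.97 Å at the product end of the path. The blind forecast of 1.20 Å for O3-H5 at the transition state was 0.09 Å too short, which counts as a hit.

The ring bond itself is found as C5-C1 measuring 2.02 Å, against C5-C1 measuring 1.56 Å at the product end of the path.

Lengths tell one side of the matter, and bond orders and charges tell another. A word on definitions: charges are IAO charges and bond orders are Wiberg bond orders in the IAO basis, at B3LYP-D3(BJ)/def2-SVP. For the bond that breaks, C5-H5 has covered 79% of the way to its product bond order at the transition state. For the two that form, C5-C1 has covered 41% of the way to its product bond order, and O3-H5 has covered 35% of the way to its product bond order. In the computed structure at the transition state, C5-C1 is less advanced than C5-H5, and C5-H5 is further along than O3-H5 at the transition state. The carbonyl bond appears as C1-O3 with a bond order of 1.10 at the transition state. The moving hydrogen carries 0.11 e on H5 at the reactant end of the path and 0.36 e on H5 at the transition state. The oxygen that receives it has -0.40 e on O3 at the reactant end of the path and -0.62 e on O3 at the transition state. Across the set, on average the three forming and breaking bonds stand at 51% of their change in bond order. As to where the saddle point sits along the way, the blind forecast that the transition state would be late does not hold: the transition state is central.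

What remains is the energy. The convention is this: barriers are counted from the minimum at the reactant end of the path; unless something else is named they are given in electronic energy, in the gas phase, at ωB97M-V/def2-TZVP//B3LYP-D3(BJ)/def2-SVP. From one end of the path to the other the calculation gives a reaction energy in electronic energy between the minima at the two ends of the path at ωB97M-V/def2-TZVP//B3LYP-D3(BJ)/def2-SVP in the gas phase that comes to 9.0 kcal/mol. For the climb, two other functionals can be heard beforehand. One yields a barrier of 88.4 kcal/mol in electronic energy above the minimum at the reactant end of the path at B3LYP-D3(BJ)/def2-SVP in the gas phase. Another yields a barrier of 89.6 kcal/mol in electronic energy above the minimum at the reactant end of the path at M06-2X/def2-TZVP//B3LYP-D3(BJ)/def2-SVP in the gas phase. The reference method comes to a barrier of 89.1 kcal/mol in electronic energy above the minimum at the reactant end of the path at ωB97M-V/def2-TZVP//B3LYP-D3(BJ)/def2-SVP in the gas phase. Regarding the height of the climb, the blind forecast of 60.0 kcal/mol for the barrier in electronic energy above the minimum at the reactant end of the path at ωB97M-V/def2-TZVP//B3LYP-D3(BJ)/def2-SVP in the gas phase was 29.1 kcal/mol too low.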